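Bonds to make and break in `COC[C:6]1=[CH:1]CCC[C@H:7]1[N:3]=[N+:4]=[N-:2]>>COC[C:6]1=[CH:7]CCC[C@@H:1]1[N:2]=[N+:4]=[N-:3]`: N2-C1 is the new bond, and N3-C7 is lost. The step drawn here, read from left to right, is a [3,3]-sigmatropic shift of an allylic azide (Winstein rearrangement). The two sides of this step are mirror images of one molecule, which a drawing without stereo marks does not show: the step is degenerate.

Left side: the reactant has a six-membered carbon ring with one double bond. That double bond lies between C6 and C1. C6 carries a methoxymethyl group and no hydrogen, and C1 carries one hydrogen. C7, the ring neighbour of C6, is a stereocentre with one hydrogen and the azido group, bonded through N3. The azide chain runs N3, N4, N2: N4 is the central nitrogen with the formal plus charge, and N2 is the terminal one with the formal minus charge.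

Right side: the product has the ring double bond between C6 and C7, and C1 is now the stereocentre, with one hydrogen and the azido group, bonded through N2. N3 is the terminal nitrogen here and has the formal minus charge. C7 keeps one hydrogen as a vinylic carbon. In the ring, C7-C6 rises to a double bond and C6-C1 drops to a single bond.

By reaction energy is meant the difference between the reactant and the product, each at its lowest located minimum; electronic energies in the gas phase are used throughout; both levels are run on one set of geometries, from B3LYP-D3(BJ)/def2-SVP. From M06-2X/def2-TZVP to ωB97M-V/def2-TZVP this step's reaction energy goes from 0.2 kcal/mol to 0.0 kcal/mol; the shift is -0.2 kcal/mol. Among the 108 steps counted for this class, the same change of level shifts the reaction energy by -0.7 kcal/mol in the median, by -1.0 kcal/mol to -0.1 kcal/mol in eight of ten; not among those counted, this step lies inside that span. With a further step of this class in hand, the reaction energy at ωB97M-V/def2-TZVP is estimated as the one at M06-2X/def2-TZVP less 0.7 kcal/mol, allowing 0.6 kcal/mol, as far as that span reaches from the median; such a margin covers the move from one level to the other and says nothing of the error left at the second. For this step the rule yields 0.2 kcal/mol less 0.7 kcal/mol, that is -0.5 kcal/mol, where ωB97M-V/def2-TZVP gives 0.0 kcal/mol; the difference, 0.5 kcal/mol, is inside the margin.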